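To make and break in `FC(F)(F)[C:6]#[N+:2][O-:7].C[C@H](Br)[CH:3]=[O:8]>>C[C@H](Br)[C@@H:3]1[O:7][N:2]=[C:6](C(F)(F)F)[O:8]1`: two new bonds, C6-O8 and O7-C3, and nothing that has to break outright. The step drawn here, read from left to right, is a 1,3-dipolar cycloaddition of a nitrile oxide to a carbonyl group. The nitrile oxide is `[O-:7][N+:2]#[C:6]C(F)(F)F`: C6 carries the trifluoromethyl group and is triple-bonded to N2, N2 has the formal plus charge, and O7, singly bonded to N2, has the formal minus charge. The carbonyl partner is the aldehyde `C[C@H](Br)[CH:3]=[O:8]`. Its carbonyl carbon C3 bears one hydrogen and a stereocentre that holds bromine, a methyl group and a hydrogen; O8 is the carbonyl oxygen. C6-N2 goes from triple to double, and O8-C3 drops to a single bond. The product `C[C@H](Br)[C@@H:3]1[O:7][N:2]=[C:6](C(F)(F)F)[O:8]1` has a new five-membered ring of C3, O7, N2, C6 and O8, with no formal charges left. C3 now bears two ring oxygens, its hydrogen and the bromine-bearing carbon, and is a new stereocentre; C6 bears the trifluoromethyl group, O8 and a double bond to N2. Electronic energies in the gas phase, barriers from the separated molecules; both levels on geometries from B3LYP-D3(BJ)/def2-SVP. This step's barrier reads 17.2 kcal/mol at B3LYP/def2-SVP and 12.0 kcal/mol at B3LYP-D3(BJ)/def2-SVP, a move by -5.2 kcal/mol. Computed alike, 74 steps of its class show a median move of -5.5 kcal/mol; eight of ten of those steps lie between -6.6 kcal/mol and -4.8 kcal/mol: this step lies inside that span. For a next step computed alike expect the barrier at B3LYP-D3(BJ)/def2-SVP within 1.1 kcal/mol of its barrier at B3LYP/def2-SVP plus the class's median: among the steps counted the allowance covered eight of ten or more. If nothing is added, this step's barrier at B3LYP/def2-SVP is 5.2 kcal/mol off the one at B3LYP-D3(BJ)/def2-SVP; counting the median in, the sum is 11.7 kcal/mol, the distance 0.3 kcal/mol: within the allowance. This step is one of the 74 steps counted.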